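`Cl/[CH:4]=[CH:2]\[CH:1]=[CH2:5].N#C[C:9]#[C:8]C#N`

The bonds change within a ring of six reacting atoms at the saddle point: C5, C1, C2 and C4 from the chlorinated diene `Cl/[CH:4]=[CH:2]\[CH:1]=[CH2:5]`, and C8 and C9 from the alkyne `N#C[C:9]#[C:8]C#N`, which carries a cyano group at each end. Two bonds form, C5-C9 and C4-C8. Within the diene, C5-C1 drops to a single bond and C2-C4 drops to a single bond, while C1-C2 rises to a double bond. The alkyne bond C9-C8 is a triple bond on the reactant side and a double bond in the product. The product `N#C[C:9]1=[C:8](C#N)[C@@H:4](Cl)[CH:2]=[CH:1][CH2:5]1` is a cyclohexadiene in which C4 keeps its chlorine and becomes a stereocentre, with the two cyano groups on the adjacent ring carbons C8 and C9.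

The structures say which bonds change; they give no energy. The saddle point, and the minima on both sides of it, were optimised at B3LYP-D3(BJ)/def2-SVP in the gas phase, and every other level discussed below is a single point on those geometries. How high is the barrier, and how does its value depend on the level that is named with it? What this case shows is limited to four further levels and this one saddle point.

A convention is needed at this stage: energies are given in electronic energy at B3LYP-D3(BJ)/def2-SVP in the gas phase, unless something else is named, and a barrier is counted from the separated molecules.

The shifts are taken in the order of the levels' names. Set against B3LYP-D3(BJ)/def2-SVP, M06-2X/6-311+G(d,p)//B3LYP-D3(BJ)/def2-SVP raises the barrier, counted from the separated molecules, by 3.4 kcal/mol, both in electronic energy in the gas phase. Set against B3LYP-D3(BJ)/def2-SVP, PBE0-D3(BJ)/def2-TZVP//B3LYP-D3(BJ)/def2-SVP moves the barrier, counted from the separated molecules, by 0.2 kcal/mol, which counts as about the same, both in electronic energy in the gas phase. The remaining two levels share a name and differ in the basis set. Set against B3LYP-D3(BJ)/def2-SVP, ωB97X-D/6-311+G(d,p)//B3LYP-D3(BJ)/def2-SVP raises the barrier, counted from the separated molecules, by 5.7 kcal/mol, both in electronic energy in the gas phase. Set against B3LYP-D3(BJ)/def2-SVP, ωB97X-D/def2-SVP//B3LYP-D3(BJ)/def2-SVP raises the barrier, counted from the separated molecules, by 4.6 kcal/mol, both in electronic energy in the gas phase.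

What, then, are the barriers behind these shifts? Stated in full, on the geometries optimised at B3LYP-D3(BJ)/def2-SVP, the saddle point's and those of the minima on both sides, the barrier in electronic energy above the separated molecules in the gas phase comes to 17.2 kcal/mol at B3LYP-D3(BJ)/def2-SVP, 20.5 kcal/mol at M06-2X/6-311+G(d,p), 17.0 kcal/mol at PBE0-D3(BJ)/def2-TZVP, 22.8 kcal/mol at ωB97X-D/6-311+G(d,p) and 21.8 kcal/mol at ωB97X-D/def2-SVP.

The other open quantity is the energy of the product side relative to the two separate reactants. For the geometry's own level the calculation yields a reaction energy of -64.1 kcal/mol in electronic energy between the separate, relaxed molecules of the two sides at B3LYP-D3(BJ)/def2-SVP in the gas phase. Next in the same order stands a reaction energy of -66.2 kcal/mol in electronic energy between the separate, relaxed molecules of the two sides at M06-2X/6-311+G(d,p)//B3LYP-D3(BJ)/def2-SVP in the gas phase. The third entry is a reaction energy of -69.8 kcal/mol in electronic energy between the separate, relaxed molecules of the two sides at PBE0-D3(BJ)/def2-TZVP//B3LYP-D3(BJ)/def2-SVP in the gas phase. Of the last pair of levels, one has a reaction energy of -68.1 kcal/mol in electronic energy between the separate, relaxed molecules of the two sides at ωB97X-D/6-311+G(d,p)//B3LYP-D3(BJ)/def2-SVP in the gas phase. The other has a reaction energy of -71.9 kcal/mol in electronic energy between the separate, relaxed molecules of the two sides at ωB97X-D/def2-SVP//B3LYP-D3(BJ)/def2-SVP in the gas phase.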